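In `[O:3]=[C:1]([C:5]#[CH:6])[NH2:8]` the carbonyl carbon C1 carries three groups: the oxygen O3, the amino nitrogen N8 and the alkyne carbon C5. C5 is triply bonded to the terminal carbon C6, which bears the only hydrogen on carbon. The amino group therefore sits one atom away from the alkyne, with C1 between them. In the product `[O+:3]#[C:1][C:5](=[CH-:6])[NH2:8]` the nitrogen stands on C5, and C1 keeps only O3 and C5 as neighbours. Read from the drawings, the step is a shift of the amino group from one carbon to the adjacent one. N8-C5 forms. N8-C1 breaks. The drawn product also places a formal negative charge on C6 and a formal positive charge on O3. C5-C6, a triple bond in the reactant, is drawn as a double bond in the product. C1-O3, a double bond in the reactant, is drawn as a triple bond in the product. No atom enters or leaves the molecule, and both hydrogens of the amino group stay on N8.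

The saddle point and the minima on both sides of it were optimised at a single level; the other levels are single points on those same structures. As for the conventions, the level is B3LYP-D3(BJ)/def2-SVP in the gas phase and the energies are given in electronic energy, unless something else is named; a barrier is counted from the minimum at the reactant end of the path. How high is the barrier for moving the amino group across? How much does that number depend on the level named with it? How does the reaction energy differ among the same levels?

The shifts come before the barriers. With the dispersion correction left out of the energy evaluation, going from B3LYP-D3(BJ)/def2-SVP to B3LYP/def2-SVP//B3LYP-D3(BJ)/def2-SVP, in electronic energy in the gas phase, moves the barrier, counted from the minimum at the reactant end of the path, by 0.3 kcal/mol, which counts as about the same. For the remaining level, going from B3LYP-D3(BJ)/def2-SVP to ωB97M-V/def2-TZVP//B3LYP-D3(BJ)/def2-SVP, in electronic energy in the gas phase, raises the barrier, counted from the minimum at the reactant end of the path, by 1.7 kcal/mol.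

The barriers themselves are taken in the same order of levels. In the calculation, the barrier in electronic energy above the minimum at the reactant end of the path in the gas phase, always with the saddle point and the minima on both sides as optimised at B3LYP-D3(BJ)/def2-SVP, comes to 71.6 kcal/mol at B3LYP-D3(BJ)/def2-SVP, 71.8 kcal/mol at B3LYP/def2-SVP and 73.3 kcal/mol at ωB97M-V/def2-TZVP.

The reaction energies belong to the same three sets of energies. At the level of the geometry, the calculation finds a reaction energy in electronic energy between the minima at the two ends of the path at B3LYP-D3(BJ)/def2-SVP in the gas phase that comes to 46.7 kcal/mol. The first single point yields a reaction energy in electronic energy between the minima at the two ends of the path at B3LYP/def2-SVP//B3LYP-D3(BJ)/def2-SVP in the gas phase that comes to 47.1 kcal/mol. The second single point yields a reaction energy in electronic energy between the minima at the two ends of the path at ωB97M-V/def2-TZVP//B3LYP-D3(BJ)/def2-SVP in the gas phase that comes to 49.6 kcal/mol.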